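`CCc1cc[c:6]([O:9]/[C:7](C(F)(F)F)=[N:5]/C)cc1>>CCc1cc[c:6]([N:5](C)[C:7](C(F)(F)F)=[O:9])cc1` for the ethyl member, `C/[N:5]=[C:7](\C(F)(F)F)[O:9][c:6]1ccc([N+](=O)[O-])cc1>>C[N:5]([C:7](C(F)(F)F)=[O:9])[c:6]1ccc([N+](=O)[O-])cc1` for the nitro member.

The pair shown is made of two reactions of a single class: from left to right as drawn, a Chapman rearrangement each time.

Both the ethyl member and the nitro member have a benzene ring with C6 as one of its carbons, a methyl group on N5 and a trifluoromethyl group on C7. On the left-hand side of each reaction, a chain of three atoms hangs from the ring: C6 is bonded to O9, O9 to C7, and C7 to N5 through a double bond. On the right-hand side, N5 is the atom bonded to the ring, and it carries the methyl group and C7, while O9 is a carbonyl oxygen on C7. The new bond on the right-hand side is C6-N5, and the bond that is gone is C6-O9. O9-C7 rises to a double bond, and C7-N5 drops to a single bond. The bond changes are identical in the two members.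

The one group that differs is a substituent on the ring: an ethyl group in the ethyl member, a nitro group in the nitro member. Its ring carbon is neither an atom whose bonds change nor a neighbour of one. That carbon stands opposite C6, with two ring atoms between them in either direction around the ring. The group therefore stands opposite the ring carbon bonded to O9 on the left-hand side, and opposite the same carbon, now bonded to N5, on the right-hand side.

Reactants and products keep the structures optimised at B3LYP-D3(BJ)/def2-SVP, where their harmonic frequencies are computed as well; either member's reaction energy is a difference between the reactant and the product, each at its lowest located minimum: right-hand side less left-hand side; a difference of 1.0 kcal/mol or less is too close to call; above that, the lower reaction energy is the more negative or less positive one; the reaction energies compared come from the single level B3LYP-D3(BJ)/def2-SVP, for the gas phase; in the zero-point-corrected energy each molecule's electronic energy is raised by the zero-point energy of its harmonic vibrations.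

In electronic energy, -22.1 kcal/mol is computed as the reaction energy of the ethyl member, -19.8 kcal/mol as that of the nitro member; the ethyl member's reaction energy is the lower of the two, by 2.3 kcal/mol.

In the zero-point-corrected energy the ethyl member shows a reaction energy of -21.6 kcal/mol, the nitro member one of -19.5 kcal/mol; the two differ by 2.1 kcal/mol, with the ethyl member the lower.

Subtracting the ethyl member's reaction energy from the nitro member's gives the energy of a formal exchange: the nitro member's reaction forwards, the ethyl member's backwards.

The ethyl member's reaction energy shifts by +0.5 kcal/mol between electronic energy and the zero-point-corrected energy; the nitro member's shifts by +0.3 kcal/mol; the difference between the two changes by 0.2 kcal/mol, from +2.3 kcal/mol to +2.1 kcal/mol.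

From 132 reactions of this class 178 pairs were formed and counted: by size, reaction energies shift by 0.6 kcal/mol in the median and differences change by 0.1 kcal/mol; eight in ten differences change by no more than 0.2 kcal/mol; for the 67 pairs that can be ranked in electronic energy, the ranking in the zero-point-corrected energy is the same in 63, reversed in none and too close to call in 4; that count includes this pair.

In the case of one more pair from this class, take the difference in the zero-point-corrected energy to be its value in electronic energy: within 0.2 kcal/mol of that value eight times out of ten; the ranking is kept in 63 of 67 ranked pairs; for a single reaction energy the median shift is 0.6 kcal/mol, two times the difference's 0.1 kcal/mol or more; what is measured is the change of the kind of energy, not the error of the harmonic treatment.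

The rule, applied to this pair, misses by 0.2 kcal/mol, within the 0.2 kcal/mol allowed; in electronic energy as in the zero-point-corrected energy, the lower reaction energy belongs to the ethyl member.

How often such an estimate holds was counted on some computed cases of the class; for further cases it may hold less often.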